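I start with what must be made and broken in `N#CC[C:9](=[CH2:1])[CH2:8][O:5][C:4](C(F)(F)F)=[NH:6]>>N#CC[C:9]([CH2:1][NH:6][C:4](C(F)(F)F)=[O:5])=[CH2:8]`: N6-C1 forms and O5-C8 breaks. I read the rest off the drawing. C4-O5 rises to a double bond and N6-C4 drops to a single bond. C8-C9 rises to a double bond and C9-C1 drops to a single bond. The trifluoromethyl group stays on C4. The cyano group and its methylene stay on C9. I walk the loop: N6, C1, C9, C8, O5, C4, and back to N6. At the transition state the reacting atoms form a ring of six atoms, a chair.

The step drawn here, read from left to right, is a [3,3]-sigmatropic rearrangement of an allylic imidate to an amide (the Overman type).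

I write down what is open. How high is the saddle point? Which kinds of energy move that height, and in which direction? Does the standard state touch it? Where does the step end?

I fix the ground now. The setting, unless another is named: electronic energy, ωB97M-V/def2-TZVP//B3LYP-D3(BJ)/def2-SVP, the gas phase, with a barrier measured from the reactant at its lowest located minimum.

I begin with the bare electronic energy, and the calculation gives a barrier of 37.0 kcal/mol at ωB97M-V/def2-TZVP//B3LYP-D3(BJ)/def2-SVP in the gas phase, in electronic energy, above the reactant at its lowest located minimum. Zero-point energy is my next stop, and there the step has a barrier of 35.5 kcal/mol at ωB97M-V/def2-TZVP//B3LYP-D3(BJ)/def2-SVP in the gas phase, in electronic energy with zero-point energy, above the reactant at its lowest located minimum. Going from electronic energy to electronic energy with zero-point energy at B3LYP-D3(BJ)/def2-SVP in the gas phase lowers the barrier, counted from the reactant at its lowest located minimum, by 1.5 kcal/mol.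

Enthalpy comes next, with a barrier of 35.2 kcal/mol at ωB97M-V/def2-TZVP//B3LYP-D3(BJ)/def2-SVP in the gas phase, in enthalpy, above the reactant at its lowest located minimum. Going from electronic energy to enthalpy at B3LYP-D3(BJ)/def2-SVP in the gas phase lowers the barrier, counted from the reactant at its lowest located minimum, by 1.8 kcal/mol.

Now free energy, with every vibration harmonic. Here I read a barrier of 36.5 kcal/mol at ωB97M-V/def2-TZVP//B3LYP-D3(BJ)/def2-SVP in the gas phase, in free energy (harmonic, 1 atm), above the reactant at its lowest located minimum. Going from electronic energy to free energy (harmonic, 1 atm) at B3LYP-D3(BJ)/def2-SVP in the gas phase moves the barrier, counted from the reactant at its lowest located minimum, by 0.5 kcal/mol: the two values count as about the same.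

The soft vibrations are my next concern. Grimme's treatment gives each vibration an entropy between that of a harmonic oscillator and that of a free rotor, the softer the vibration the closer to the rotor, while zero-point energy and enthalpy stay harmonic. With that treatment the step has a barrier of 36.1 kcal/mol at ωB97M-V/def2-TZVP//B3LYP-D3(BJ)/def2-SVP in the gas phase, in free energy (low modes after Grimme, 1 atm), above the reactant at its lowest located minimum.

The standard state is the last thing I switch. The harmonic treatment now gives a barrier of 36.5 kcal/mol at ωB97M-V/def2-TZVP//B3LYP-D3(BJ)/def2-SVP in the gas phase, in free energy (harmonic, 1 M), above the reactant at its lowest located minimum. Grimme's treatment, in that same standard state, gives a barrier of 36.1 kcal/mol at ωB97M-V/def2-TZVP//B3LYP-D3(BJ)/def2-SVP in the gas phase, in free energy (low modes after Grimme, 1 M), above the reactant at its lowest located minimum.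

That leaves the far end of the path. The path ends with a reaction energy of -19.5 kcal/mol at B3LYP-D3(BJ)/def2-SVP in the gas phase, in electronic energy, between the minima at the two ends of the path. The step closes with a reaction energy of -17.3 kcal/mol at ωB97M-V/def2-TZVP//B3LYP-D3(BJ)/def2-SVP in the gas phase, in electronic energy, between the minima at the two ends of the path.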